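What happens to the bonds of this ring when its ester group changes carbon?

Start from the groups at the atoms that react, as the drawing has them: `COC[C:6]1=[CH:1][CH:5]=[CH:3][C@@:7]1(C)[C:4](=O)OC>>COC[C:6]1=[C:7](C)[C@H:3]([C:4](=O)OC)[CH:5]=[CH:1]1`. As drawn, from left to right, this step is a [1,5]-sigmatropic shift of an acyl group around a cyclopentadiene ring.

The reactant is a cyclopentadiene, a ring of five carbons with two double bonds and one saturated ring carbon. That saturated carbon is C7. It bears a methyl group and the ester group, which is joined through its carbonyl carbon, C4. Its two ring neighbours are C6 and C3, so C7 has four carbon neighbours, carries no hydrogen and is a stereocentre as drawn. C6 bears a methoxymethyl group and holds the double bond to C1. C3 bears one hydrogen and holds the double bond to C5. C1 and C5 each bear one hydrogen, and the single bond C5-C1 links the two double bonds.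

Now take the changes one at a time. C4-C7 breaks and C4-C3 forms, so the ester group ends up on the ring neighbour of C7. Inside the ester group, no bond changes. C7-C6 rises to a double bond, and C5-C1 rises to a double bond. C3-C5 drops to a single bond, and C1-C6 drops to a single bond.

In the product `COC[C:6]1=[C:7](C)[C@H:3]([C:4](=O)OC)[CH:5]=[CH:1]1`, the saturated ring carbon and the stereocentre is C3, which bears its hydrogen and the ester group, while C7 bears the methyl group and belongs to a new double bond.

In this class one molecule passes through the saddle point; level, geometries and harmonic frequencies: B3LYP-D3(BJ)/def2-SVP, gas phase; both barriers count from the reactant at its lowest located minimum. The energy that vibrations keep at absolute zero, the zero-point energy, differs between starting point and saddle point: that difference is added. In electronic energy 30.1 kcal/mol, with zero-point energy 28.4 kcal/mol: this reaction's correction comes to -1.7 kcal/mol. In the 145 reactions counted for this class the median correction is -1.0 kcal/mol, four in five from -1.5 kcal/mol to -0.8 kcal/mol. What to try on a further reaction of the class: take off 1.0 kcal/mol, allow a margin of 0.5 kcal/mol; at least four cases in five stayed inside that. Here: 29.1 kcal/mol with the median correction, 28.4 kcal/mol by the calculation: 0.7 kcal/mol apart, outside the margin.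

How often such an estimate holds was counted on some computed cases of the class; for further cases it may hold less often.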